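Bonds to make in `Fc1ccccc1[C:1]#[N+:2][S-:5].CC(C)(C)[C:9]#[CH:3]>>CC(C)(C)[c:9]1[s:5][n:2][c:1](-c2ccccc2F)[cH:3]1`: C1-C3 and S5-C9, with none drawn as breaking. The step drawn here, read from left to right, is a 1,3-dipolar cycloaddition of a nitrile sulfide to an alkyne.

Reading the drawing, for my own later use. On the left, C1 carries a phenyl ring with fluorine on the position next to the point of attachment, and C1-N2 is drawn as a triple bond. N2 has a formal plus and S5 a formal minus. The partner is a terminal alkyne: C9 carries the tert-butyl group, C3 carries the hydrogen, and C3-C9 is drawn as a triple bond. The product as drawn has a five-membered ring and no formal charges. Going round that ring: S5, N2, C1, C3, C9. The tert-butyl group stays on C9, right beside S5, and the hydrogen stays on C3. The fluorophenyl ring stays on C1.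

The saddle point and the minima on both sides were optimised at B3LYP-D3(BJ)/def2-SVP in gas phase. Every other level here is a single point on those geometries. How high is the barrier at the geometry's own level? What do the two other levels give for this saddle point? And how many kcal/mol separate each of them from the geometry's own level?

For the energies, what follows is electronic energy at B3LYP-D3(BJ)/def2-SVP in the gas phase wherever nothing else is named, with each barrier counted from the separated molecules. The saddle point carries a barrier in electronic energy above the separated molecules at B3LYP-D3(BJ)/def2-SVP in the gas phase that comes to 6.7 kcal/mol. One single point gives a barrier in electronic energy above the separated molecules at B3LYP/6-31G(d)//B3LYP-D3(BJ)/def2-SVP in the gas phase that comes to 15.1 kcal/mol. The other single point gives a barrier in electronic energy above the separated molecules at M06-2X/6-311+G(d,p)//B3LYP-D3(BJ)/def2-SVP in the gas phase that comes to 12.3 kcal/mol.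

Now the two ends of the step, with the ring closed on one side and the separate molecules on the other. The calculation arrives at a -82.1 kcal/mol reaction energy in electronic energy between the separate, relaxed molecules of the two sides at B3LYP-D3(BJ)/def2-SVP in the gas phase. The first single point comes to a -73.0 kcal/mol reaction energy in electronic energy between the separate, relaxed molecules of the two sides at B3LYP/6-31G(d)//B3LYP-D3(BJ)/def2-SVP in the gas phase. The second comes to a -80.2 kcal/mol reaction energy in electronic energy between the separate, relaxed molecules of the two sides at M06-2X/6-311+G(d,p)//B3LYP-D3(BJ)/def2-SVP in the gas phase.

How far does each single-point barrier stand from the geometry's own level? Taking them in the same sequence, going from B3LYP-D3(BJ)/def2-SVP to B3LYP/6-31G(d)//B3LYP-D3(BJ)/def2-SVP, in electronic energy in the gas phase, raises the barrier, counted from the separated molecules, by 8.4 kcal/mol. For the remaining level, going from B3LYP-D3(BJ)/def2-SVP to M06-2X/6-311+G(d,p)//B3LYP-D3(BJ)/def2-SVP, in electronic energy in the gas phase, raises the barrier, counted from the separated molecules, by 5.6 kcal/mol.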